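Let us begin with what the forecaster could see and what it could not. The forecaster could see the two structures, the bonds that change, the level, the medium and the question, and it could see no number of the calculation. We take the same seat and write the step on the board as drawn: `O=[C:2]1[CH:3]=[C:9](c2ccccn2)[C@@H:6]1F>>O=[C:2]=[CH:3]/[C:9](c1ccccn1)=[CH:6]/F`.

As drawn, from left to right, this step is an electrocyclic ring opening of a cyclobutenone to a vinylketene.

We go slowly through the left side. It carries a four-membered ring of C2, C3, C9 and C6. C2 bears the carbonyl oxygen. C3 carries one hydrogen and is double-bonded to C9. C9 bears the pyridyl group, attached through the ring carbon next to the nitrogen. C6 bears fluorine and one hydrogen, and it is also joined to C2. On the right side the four-membered ring is gone: C2, C3, C9 and C6 now form an open chain, with the fluorine still on C6 and the pyridyl group still on C9. Reading across the arrow, C2-C6 breaks. C2-C3 rises to a double bond, C9-C6 rises to a double bond, and C3-C9 drops to a single bond.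

Three questions stand on the board. How high is the climb? How far is C2-C6 stretched at the top? Where along the path does the transition state stand?

The forecaster reasoned that the fluorine on C6 would weaken the bond that has to break. It reasoned that the pyridyl group on C9 should stabilize the transition state by spreading the developing pi density. The forecaster judged that these two groups should trim the climb below what the parent ring would need. The forecaster guessed one figure for the barrier, and it guessed one figure for the C2-C6 distance at the transition state. The forecaster expected the opening to release much energy. It reasoned that so exothermic a step should reach its transition state early, with the breaking bond only moderately stretched. The forecaster concluded that the transition state would be early.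

Now we turn to the calculation, and we start with the climb. For the energies that come next, barriers are counted from the reactant at its lowest located minimum; unless something else is named they are given in electronic energy, in the gas phase, at ωB97M-V/def2-TZVP//B3LYP-D3(BJ)/def2-SVP.

Before the height itself, we ask what a surrounding continuum does to it. Going from the gas phase to the SMD (solvation model based on density) continuum model of toluene at B3LYP-D3(BJ)/def2-SVP, in electronic energy, raises the barrier, counted from the reactant at its lowest located minimum, by 1.8 kcal/mol. Then we change the liquid on the board. Going from the gas phase to the SMD (solvation model based on density) continuum model of acetonitrile at B3LYP-D3(BJ)/def2-SVP, in electronic energy, raises the barrier, counted from the reactant at its lowest located minimum, by 2.8 kcal/mol.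

We take the continuum away again and come to the height itself, functional by functional.

With the saddle point and the minima on both sides kept as optimised at B3LYP-D3(BJ)/def2-SVP, the barrier in electronic energy above the reactant at its lowest located minimum in the gas phase comes to 21.8 kcal/mol at B3LYP-D3(BJ)/def2-SVP, 24.3 kcal/mol at PBE0-D3(BJ)/def2-TZVP, 26.8 kcal/mol at ωB97X-D/def2-SVP, 26.4 kcal/mol at ωB97X-D/def2-TZVP and 26.0 kcal/mol at ωB97M-V/def2-TZVP. The blind forecast of 26.0 kcal/mol for the barrier in electronic energy above the reactant at its lowest located minimum at ωB97M-V/def2-TZVP//B3LYP-D3(BJ)/def2-SVP in the gas phase was exactly right, which counts as a hit.

We also want the energy balance across the arrow. Here the calculation has a reaction energy of 2.6 kcal/mol in electronic energy between the separate, relaxed molecules of the two sides at ωB97M-V/def2-TZVP//B3LYP-D3(BJ)/def2-SVP in the gas phase. At this level the opening is slightly uphill, so the forecaster's guess that it would release much energy does not hold.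

Now we walk along the path itself. The path runs in one stage. The bond to watch is C2-C6. The optimised structures have C2-C6 measuring 1.57 Å at the reactant end of the path and C2-C6 measuring 2.10 Å at the transition state. The forecast of 2.05 Å for C2-C6 was 0.05 Å too short, which counts as a hit.

The third question needs a scale for the electrons, so we fix that on the board: charges are IAO charges and bond orders are Wiberg bond orders in the IAO basis, at B3LYP-D3(BJ)/def2-SVP. The carbonyl carbon of the breaking bond carries 0.35 e on C2 at the reactant end of the path and 0.38 e on C2 at the transition state. Its partner across the ring has 0.12 e on C6 at the reactant end of the path and 0.05 e on C6 at the transition state.

Then come the bonds. The transition state has a bond order of 0.41 for C2-C6, and C2-C6 has covered 57% of the way to its product bond order. Around the rest of the ring we write down a bond order of 1.35 for C2-C3, a bond order of 1.29 for C9-C6 and a bond order of 1.35 for C3-C9.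

As to where the saddle point stands along the path, the blind forecast that the transition state would be early does not hold: the saddle point is central.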